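The bonds to be made and broken carry their atom labels in the reaction as drawn: `N[C:6](=O)[OH:7].CC1(C)O[CH2:4]1>>CC1(C)O[CH:4]1[C:6](N)=O.[OH2:7]`. A carbon-carbon bond forms, a hydrogen-oxygen bond forms, a carbon-hydrogen bond breaks and a carbon-oxygen bond breaks: this pattern the step shares with the other members of its class, steps that start from two molecules, all from a public data set, all recomputed alike. The sorting looks at the changing bonds and at which of them share an atom, at nothing beyond in the molecules; the members hold up to 10 non-hydrogen atoms. In this step C4-C6 and H4-O7 form, and C4-H4 and C6-O7 break. One reactant is carbamic acid, whose carbon C6 bears an amino group, a carbonyl oxygen and the hydroxyl oxygen O7, which carries a hydrogen of its own. The other reactant is an oxirane, a three-membered ring of one oxygen and two carbons. One ring carbon bears two methyl groups. The other, C4, is a methylene carbon bonded to the ring oxygen and to that quaternary carbon, and H4 is one of its two hydrogens. Every species in the drawing is neutral, with no formal charge on any atom. At the saddle point C4, C6, O7 and H4 form a ring of four atoms. The main product is an oxirane carboxamide: through the new C4-C6 bond, C4 now bears the amide carbon C6 and one hydrogen, and C6 holds the amino group and the carbonyl oxygen. O7 now bears the former H4 and its own hydrogen, as a molecule of water. Gas phase, electronic energies, barriers from the separated molecules; the geometries come from B3LYP-D3(BJ)/def2-SVP. This step's barrier reads 82.8 kcal/mol at B3LYP/def2-SVP and 77.0 kcal/mol at B3LYP-D3(BJ)/def2-SVP, a move by -5.8 kcal/mol. In its class, 72 steps computed alike, the same change comes to -5.5 kcal/mol in the median and to between -7.0 kcal/mol and -4.1 kcal/mol in eight of ten: this step lies inside that span. What to allow for on a next step of this class computed alike: 1.5 kcal/mol around the barrier at B3LYP/def2-SVP with the class's median added, as in eight of ten or more of these steps. With nothing added this step's barriers at B3LYP/def2-SVP and at B3LYP-D3(BJ)/def2-SVP lie 5.8 kcal/mol apart; the class's median added gives a sum of 77.3 kcal/mol, 0.3 kcal/mol away: within the allowance. This step belongs to the 72 steps counted.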